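`C/[CH:6]=[N+:8](/C)[O-:1].c1coc(C[C:3]#[CH:5])n1>>C[C@@H:6]1[N:8](C)[O:1][C:3](Cc2ncco2)=[CH:5]1`

`C/[CH:6]=[N+:8](/C)[O-:1].FC[C:3]#[CH:5]>>C[C@@H:6]1[N:8](C)[O:1][C:3](CF)=[CH:5]1`

Read from left to right, both reactions drawn here are of one class: each is a 1,3-dipolar cycloaddition of a nitrone to an alkyne.

One thing differs between the two drawings: the oxazol-2-yl member has an oxazol-2-yl ring where the fluoro member has a fluorine atom. The nitrone is the same molecule in both. It has a methyl group on C6, which also keeps one hydrogen, and a methyl group on N8. N8 carries the positive charge and O1 the negative one. The alkyne in each member is a terminal one: C5 carries the hydrogen and C3 carries a methylene carbon. That methylene carbon holds the changed group. The group is therefore on no reacting atom, and it stands one atom away from C3, which gains a bond. In the oxazol-2-yl member, the group is a five-membered ring with one oxygen and one nitrogen, attached through the carbon between them. In both members, two bonds form, C6-C5 and O1-C3, and as drawn no bond breaks outright. C6-N8 drops to a single bond, and C5-C3 drops to a double bond. Each product is a five-membered ring. The ring runs N8, O1, C3, C5, C6 and back to N8, with the double bond between C3 and C5. C3 keeps the methylene carbon and its group, and the formal charges are gone.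

Either member's barrier starts from the separated molecules; the kind of energy and the medium stay the same throughout: electronic energy, in the gas phase; a gap is called only where it is larger than 1.0 kcal/mol; the energies at both levels rest on the geometries optimised at B3LYP-D3(BJ)/def2-SVP. The barriers at B3LYP/def2-SVP are 14.4 kcal/mol for the oxazol-2-yl member and 12.3 kcal/mol for the fluoro member; the fluoro member's is the lower by 2.1 kcal/mol. At B3LYP-D3(BJ)/def2-SVP the barrier is 6.2 kcal/mol for the oxazol-2-yl member and 5.8 kcal/mol for the fluoro member: the two lie 0.4 kcal/mol apart, too close to call. From B3LYP/def2-SVP to B3LYP-D3(BJ)/def2-SVP the oxazol-2-yl member's barrier moves by -8.2 kcal/mol and the fluoro member's by -6.5 kcal/mol; the gap between the two, counted as the fluoro member's barrier less the oxazol-2-yl member's, changes from -2.1 kcal/mol to -0.4 kcal/mol, by 1.7 kcal/mol. Among 266 counted pairs that 274 reactions of the class form, barriers move by 7.4 kcal/mol in the median, gaps by 0.6 kcal/mol, each taken without its sign; in eight of ten pairs the gap moves by 1.1 kcal/mol at most; 181 of the pairs have a gap that is called at B3LYP/def2-SVP: at B3LYP-D3(BJ)/def2-SVP the order is kept in 157 of these, turned round in 2 and too close to call in 22; the count takes in this pair too. As for a further pair of this class, the gap at B3LYP-D3(BJ)/def2-SVP is usually found within 1.1 kcal/mol of the gap at B3LYP/def2-SVP; the barriers themselves move at least twice as far: 7.4 kcal/mol in the median against 0.6 kcal/mol; these numbers are on the change of level alone, not on how true either level is. This pair's gap moves by 1.7 kcal/mol, beyond the allowance of 1.1 kcal/mol; and the order that is called at B3LYP/def2-SVP cannot be called at B3LYP-D3(BJ)/def2-SVP.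

How often such an estimate holds was counted on some computed cases of the class; for further cases it may hold less often.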